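The question: which bonds change in `Clc1ccc(/[CH:8]=[CH:6]/[CH:9]=[CH:7]\[CH:2]=[CH2:5])cc1>>Clc1ccc([C@@H:8]2[CH2:5][CH:2]=[CH:7][CH:9]=[CH:6]2)cc1`, between which labelled atoms, and what does each reacting atom carry?

The para-chlorophenyl group sits directly on C8, which also bears one hydrogen. Its benzene ring holds the chlorine para to C8, and none of its bonds is among those that change. C5 stands at the other end of the open chain as a methylene end with two hydrogens. Between these two ends, C6, C9, C7 and C2 each carry one hydrogen, and the chain has no further substituent. As drawn, from left to right, this step is a 6 pi electrocyclic ring closure.

The reactant is a chain of six carbons, running C8, C6, C9, C7, C2, C5, with three double bonds drawn in alternation: C6-C8, C7-C9 and C5-C2. The single bonds between them are C9-C6 and C2-C7. The double bond C6-C8 is drawn trans, with the aryl group and C9 on opposite sides. The central double bond C7-C9 is drawn cis, with C6 and C2 on the same side. C5-C2 is the terminal vinyl unit.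

The two ends of the chain are C8 and C5, and C5-C8 forms, so a ring closes. One bond forms here and none breaks. Each of C6-C8, C7-C9 and C5-C2 drops to a single bond. Each of C9-C6 and C2-C7 rises to a double bond.

The product has a new ring of six carbons. C8 in that ring is now a stereocentre, bearing the aryl group and one hydrogen, and it is drawn as one enantiomer. C5 is now a ring methylene that keeps its two hydrogens.

B3LYP-D3(BJ)/def2-SVP for energies, geometries and harmonic frequencies alike, an ideal gas at 298.15 K and 1 atm; in this class one molecule passes through the saddle point, and barriers count from the reactant at its lowest located minimum. Added here are the changes in zero-point energy and thermal enthalpy and the entropy term, which is minus the temperature times the change in entropy. A correction of +0.9 kcal/mol leads from 28.1 kcal/mol in electronic energy to 29.0 kcal/mol in free energy. One molecule keeps its translation and nearly all its rotation: the entropy term alone comes to +1.9 kcal/mol. Four in five of 173 counted reactions of the class show a correction from 0.0 kcal/mol to +1.3 kcal/mol, median +0.8 kcal/mol; here it lies inside that range. For a further reaction of the class: its electronic barrier plus 0.8 kcal/mol, margin 0.8 kcal/mol: enough in at least four of five counted reactions. For this reaction the sum is 28.9 kcal/mol, the computed barrier 29.0 kcal/mol: a gap of 0.1 kcal/mol, inside the margin.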